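In `N#CC/C=[C:7]1\[CH2:5][C:9](=O)[O:8]1` the ring atom C9 carries a carbonyl oxygen, the ring atom C7 carries a double bond to a carbon outside the ring, and the methylene carbon C5 stands between them. The step as drawn is `N#CC/C=[C:7]1\[CH2:5][C:9](=O)[O:8]1>>N#CCC=[C:7]=[O:8].O=[C:9]=[CH2:5]`. As drawn, from left to right, this step is a [2+2] cycloreversion of a 4-alkylidene beta-lactone to two ketenes.

The reactant is one molecule with one four-membered ring, made up of C5, C7, O8 and C9. C5 bears two hydrogens and is bonded to C7 and C9. O8 is the ring oxygen, also bonded to C7 and C9, and with the carbonyl group on C9 it forms the ester link of the ring. C7 bears no hydrogen: its three neighbours are C5, O8 and the alkene carbon outside the ring. That alkene carbon bears one hydrogen and a cyanomethyl group, and two carbons separate the cyano carbon from C7. The cyano group therefore stands on none of the ring atoms.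

Two ring bonds break, C5-C7 and C9-O8, and these are opposite edges of the ring, with no atom in common. The two remaining ring bonds change as well: C5-C9 rises to a double bond, and O8-C7 rises to a double bond. The ring is gone and two molecules stand in its place. In `N#CCC=[C:7]=[O:8]`, C7 now bears two double bonds, one to the alkene carbon and one to O8, and the cyanomethyl group stays on that alkene carbon. In `[CH2:5]=[C:9]=O`, C9 now bears two double bonds, one to C5 and one to its carbonyl oxygen, and C5 is a methylene end.

The geometries come from B3LYP-D3(BJ)/def2-SVP; the barriers, electronic energies in the gas phase, count from the reactant at its lowest located minimum. This step's barrier is 48.4 kcal/mol at M06-2X/def2-TZVP and 48.6 kcal/mol at ωB97M-V/def2-TZVP: it moves by +0.2 kcal/mol. Over 55 steps of the class, computed alike, that change has a median of +0.5 kcal/mol; its middle eight tenths run from +0.1 kcal/mol to +1.0 kcal/mol: this step lies inside that span. The class's median move, +0.5 kcal/mol, is small: what counts on a next step of this class computed alike is the allowance: the barrier at M06-2X/def2-TZVP with the median added came within 0.5 kcal/mol of the barrier at ωB97M-V/def2-TZVP in eight of ten or more of these steps. For this step the sum is 48.9 kcal/mol and the barrier at ωB97M-V/def2-TZVP 48.6 kcal/mol: 0.3 kcal/mol apart, within the allowance; without the median added the miss is 0.2 kcal/mol; this step is one of the 55 steps counted.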